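The question is how high the barrier of the step `CC[B:4](CC)[CH2:1]/[CH:3]=[CH:9]/C#N>>CC[B:4](CC)[C@@H:9](C#N)[CH:3]=[CH2:1]` stands, how long the two changing boron-carbon bonds are at its transition state, and where on the path that transition state lies.

The forecaster could see the structures, the bonds that change, the level, the medium and what was asked, but it could see no number of the calculation. In the drawn reactant, boron carries two ethyl groups and the methylene carbon C1; C1 is joined to C3, C3 is joined to C9 by a double bond, and C9 carries the cyano group. In the drawn product, boron is bonded to C9, which keeps the cyano group, and C1 has become the end of a terminal alkene. B4-C9 forms and B4-C1 breaks, while C1-C3 rises to a double bond and C3-C9 drops to a single bond. So boron moves from one end of the three-carbon chain to the other, and the double bond moves from C3-C9 to C1-C3. The step drawn here, read from left to right, is a 1,3-borotropic shift of an allylboron compound.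

The forecaster reasoned that the empty p orbital on boron could overlap with the adjacent alkene. It pictured a compact cyclic transition state with boron partially bonded to both C1 and C9. The forecaster reasoned that the boron-carbon bonds would be fairly weak and polarisable, so the intrinsic barrier should be low. It thought that conjugation of the cyano group with C3-C9 would make the alkene electron-poor. That should weaken the donation from the pi system into the empty boron orbital and should raise the barrier somewhat above the intrinsic value. In the product the forecaster expected the nitrile to stabilise carbanion-like character at C9, so the step should be roughly thermoneutral. A roughly thermoneutral step should hold boron fairly symmetrically between the two end carbons, so the forecaster expected a central transition state. Both boron-carbon bonds were expected to be stretched well beyond a normal single bond. The forecaster expected B4-C9 to be slightly longer than B4-C1 because C9 would be the poorer donor to boron.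

The height of the climb is the first thing to settle. For the numbers that come, energies are given in electronic energy at ωB97M-V/def2-TZVP//B3LYP-D3(BJ)/def2-SVP in the gas phase and a barrier is counted from the reactant at its lowest located minimum, unless something else is named. For this step the calculation gives a 13.3 kcal/mol barrier above the reactant at its lowest located minimum, in electronic energy at ωB97M-V/def2-TZVP//B3LYP-D3(BJ)/def2-SVP in the gas phase. The blind forecast of 17.0 kcal/mol for the barrier in electronic energy above the reactant at its lowest located minimum at ωB97M-V/def2-TZVP//B3LYP-D3(BJ)/def2-SVP in the gas phase turned out 3.7 kcal/mol too high.

Next come the two bonds to boron, taken one at a time, beginning with the breaking bond. The reactant has B4-C1 measuring 1.60 Å at the reactant end of the path, and the optimised saddle point has B4-C1 measuring 1.82 Å at the transition state. The forecast of 1.92 Å for B4-C1 turned out 0.10 Å too long, which counts as a hit.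

The forming bond is the other one to examine. The product has B4-C9 measuring 1.62 Å at the product end of the path, and the saddle point in the calculation has B4-C9 measuring 1.87 Å at the transition state. The forecast of 1.97 Å for B4-C9 turned out 0.10 Å too long, which counts as a hit. Set side by side, B4-C9 at the transition state, 1.87 Å, is longer than B4-C1, 1.82 Å.

The remaining question is where this structure stands on the path, and that calls for a measure of how far each bond has changed. By bond order is meant the Wiberg bond order in the IAO basis, by charge the IAO charge, at B3LYP-D3(BJ)/def2-SVP. The two bonds to boron show a B4-C9 bond order of 0.52 at the transition state and a B4-C1 bond order of 0.57. Along the carbon chain the same structure shows a C1-C3 bond order of 1.29 and a C3-C9 bond order of 1.22.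

The charges on the atoms at the ends of the changing bonds can be read at two points of the path. B4 carries 0.36 e on B4 at the reactant end of the path and 0.20 e on B4 at the transition state. C1 carries -0.38 e on C1 at the reactant end of the path and -0.30 e on C1 at the transition state. C9 carries -0.20 e on C9 at the reactant end of the path and -0.21 e on C9 at the transition state.

The path has a single stage. In terms of progress, B4-C9 has covered 57% of the way to its product bond order at the transition state, and B4-C1 has covered 41% of the way to its product bond order. B4-C9 is further along than B4-C1 at the transition state. The two changes are linked by a synchronicity of 0.84 at the transition state. On average the two forming and breaking bonds stand at 49% of their change in bond order at the transition state. The blind forecast that the transition state would be central holds: the transition state is central.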